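Which groups sit on or next to the reacting atoms of this step, `FC(F)(F)[C:5]1=[C:8](c2cccc(Cl)c2)[CH2:3][C:7](=[O:2])[CH2:9]1>>[O+:2]#[C-:7].FC(F)(F)[C:5]([C:8](c1cccc(Cl)c1)=[CH2:3])=[CH2:9]`?

The ketone carbon C7 carries O2 and is bonded to two methylene carbons, C3 and C9. C3 is bonded to C8, which carries an aryl group, a phenyl ring with a chlorine atom meta to the point of attachment. C9 is bonded to C5, which carries the trifluoromethyl group. C5 and C8 share the one carbon-carbon double bond of the reactant, and these five carbons make up a five-membered ring.

As drawn, from left to right, this step is a cheletropic loss of carbon monoxide from a cyclic ketone to a diene.

Which bonds are lost from the ring? C3-C7 breaks. C9-C7 breaks. Two bonds break, both at C7, and C7 leaves with O2 as a separate molecule.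

What is drawn for the four carbons that remain? C3-C8 rises to a double bond. C5-C9 rises to a double bond. C8-C5 drops to a single bond. The four carbons stand as the open chain C3, C8, C5, C9, with C3 and C9 as the two ends of the diene.

What is drawn for the small molecule? C7-O2 is a double bond in the ketone and a triple bond in the product, where C7 has a formal negative charge and O2 a formal positive charge.

Barriers are told in electronic energy, at B3LYP-D3(BJ)/def2-SVP; barriers are heights above the reactant at its lowest located minimum; the structures are the gas-phase ones throughout, and a solvent model is laid on them in single-point calculations. This step's barrier is 57.2 kcal/mol in a conductor-like polarizable continuum model of acetonitrile and 59.4 kcal/mol in the SMD (solvation model based on density) continuum model of acetonitrile; that makes a shift of +2.2 kcal/mol. Looking at all 453 counted steps of this class, a median shift of +1.3 kcal/mol is found, and a span of +1.0 kcal/mol to +2.1 kcal/mol for eight of ten; this step is one of the counted; it lies above that span. When a further step of the class is taken up, to get the barrier in the SMD model of acetonitrile, add 1.3 kcal/mol to the one in the conductor-like model of acetonitrile; the margin that goes with the estimate is 0.8 kcal/mol, the span's greatest distance from the median; the margin speaks of the shift alone and leaves open whether either model is right; the margin of this class is larger than half of its median shift (0.8 kcal/mol against 1.3 kcal/mol): in eight of ten counted steps the barrier shifts the same way, by +1.0 kcal/mol at one end and +2.1 kcal/mol at the other. Taking this step as the case, 57.2 kcal/mol plus 1.3 kcal/mol is 58.5 kcal/mol, and the calculation in the SMD model of acetonitrile has 59.4 kcal/mol; the gap, 0.9 kcal/mol, lies outside the margin; without the 1.3 kcal/mol of the rule the gap is 2.2 kcal/mol.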